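In `Fc1ccccc1[C:3]#[N+:6][S-:4].[CH:8]#[CH:1]>>Fc1ccccc1-[c:3]1[n:6][s:4][cH:1][cH:8]1`, the bonds to be made are C3-C8 and S4-C1, and C3-N6 and C8-C1, each drawn triple among the reactants, are drawn as ring bonds in the product. As drawn, from left to right, this step is a 1,3-dipolar cycloaddition of a nitrile sulfide to an alkyne. The nitrile sulfide `Fc1ccccc1[C:3]#[N+:6][S-:4]` contains a chain of three atoms, in which C3 is bonded to N6 and N6 to the terminal sulfur S4. Formal charges stand on two of these atoms, plus on N6 and minus on S4. C3 carries an aryl group, a benzene ring with a fluorine on the ring carbon next to the point of attachment. The alkyne `[CH:8]#[CH:1]` is the parent ethyne, and each of its carbons, C8 and C1, carries one hydrogen. The product `Fc1ccccc1-[c:3]1[cH:8][cH:1][s:4][n:6]1` has a five-membered ring of three carbons, one nitrogen and one sulfur, in the sequence C3, N6, S4, C1, C8, and it carries no formal charge on any ring atom. No structure was relaxed in a solvent model: each such model acts on the gas-phase geometries as they are; one level serves throughout, B3LYP-D3(BJ)/def2-SVP, and the energies are electronic; barriers are heights above the separated molecules. The barrier of this step is 6.7 kcal/mol in the gas phase, 8.9 kcal/mol in a conductor-like polarizable continuum model of acetonitrile; the shift with the change of medium is +2.2 kcal/mol. With 413 steps of this class counted, eight of ten shifts lie from +1.9 kcal/mol to +3.8 kcal/mol, around a median of +2.5 kcal/mol; this step is one of the counted; it lies within that span. With a further step of the class in view, add 2.5 kcal/mol to its barrier in the gas phase to estimate the one in the conductor-like model of acetonitrile, the margin being 1.3 kcal/mol (so far does the span reach from its median); that margin is on the change of medium alone; more than half of the median shift is margin here (1.3 kcal/mol of 2.5 kcal/mol): the direction carries to a further step, the size much less so. With this step's own numbers the rule reads 6.7 kcal/mol plus 2.5 kcal/mol, or 9.2 kcal/mol, and the calculation in the conductor-like model of acetonitrile has 8.9 kcal/mol, a distance of 0.3 kcal/mol, inside the margin; the barrier in the gas phase, left as it is, lies 2.2 kcal/mol from the value computed in the conductor-like model of acetonitrile.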